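At the reactant end of the path, before any bond has started to change, all the atoms are still tied into one ring-bearing molecule, and the whole change reads `CN(C)C(=O)c1cccc([C:3]2=[CH:7][C:5](=[O:8])[C:2](=[O:10])[O:9]2)c1>>CN(C)C(=O)c1cccc([C:3]([CH:7]=[C:5]=[O:8])=[O:9])c1.[C-:2]#[O+:10]`.

As drawn, from left to right, this step is a loss of carbon monoxide from a furan-2,3-dione to an alpha-oxoketene.

What does the reactant hold? Its ring has five atoms: O9, C2, C5, C7 and C3. C2 and C5 stand side by side in that ring, and each carries a carbonyl oxygen outside it, O10 on C2 and O8 on C5. O9 is the ring oxygen and links C2 to C3. C3 and C7 share the ring's carbon-carbon double bond.

What sits on the atoms that react? C7 carries one hydrogen. C3 carries a benzene ring, and that benzene ring bears a dimethylamide group in the meta position relative to C3. C2 and C5 carry nothing beyond their ring neighbours and their carbonyl oxygens.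

Which bonds break? Two do, O9-C2 and C2-C5, and both of them end at C2. Each is a ring bond, so the ring opens and C2 departs with O10 as a separate molecule. No bond forms between atoms that were apart in the reactant.

What becomes of the bonds that remain? O9-C3 rises to a double bond, and O9 ends as a ketone oxygen on C3. C7-C3 drops to a single bond. C5-C7 rises to a double bond. C2-O10 rises from the double bond of a carbonyl group to the triple bond of carbon monoxide. O8 stays on C5.

What stands at the far end of the path? Two molecules do. One is `CN(C)C(=O)c1cccc([C:3](=[O:9])[CH:7]=[C:5]=[O:8])c1`, the alpha-oxoketene: an open chain that runs from C3 through C7, still with its hydrogen, to C5 and on to O8. The benzene ring and its dimethylamide group are drawn alike at both ends. The other is `[C-:2]#[O+:10]`, made of C2 and O10.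

Counted from the minimum at the reactant end of the path, the energies are electronic, at B3LYP-D3(BJ)/def2-SVP in the gas phase; how far a bond has come is measured by the share made of its change in Wiberg bond order from end to end of the path. 28.2 kcal/mol up to the saddle point, +18.9 kcal/mol from end to end of the path. The saddle point in numbers: O9-C2 2.07 Å (bond order 0.25) and C2-C5 2.08 Å (bond order 0.36).

The 158 steps of its class, computed alike, have a median of 69% for how far the two breaking bonds have come at the saddle point, and eight of ten lie between 65% and 74%; here it is 67% on the mean: this step lies inside that span. Cut in two at their median reaction energy, +18.8 kcal/mol, these steps part so: the less uphill half has its saddle points at a median of 67%, the other half at 72%: in this class the bonds have come less far at the saddle points of the less uphill steps; this step is of the more uphill half. Its class beside two others computed alike, in the order of their median reaction energies; each gives that median and the median of how far the bonds have come at the saddle points: a 1,3-dipolar cycloaddition of an azomethine ylide to an alkene, 258 steps: -43.0 kcal/mol, 27%; a transfer of two hydrogens from an amine borane to a carbonyl group, 97 steps: -15.3 kcal/mol, 38%; this step's class, 158 steps: +18.8 kcal/mol, 69%.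

Over the steps of this step's class the bond in O9-C2's place is the further along at the saddle point in 78 of every 100, the one in C2-C5's place in 0; in 22 the two are level or no call can be made; in this step O9-C2 is the further along. A next step of this step's class has 5 points to allow for around the class's median: eight of ten or more of its steps keep within that; less far the less uphill that next step is.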